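`C=[C:1](C)[C@H:8](C)[CH2:9][NH:6]N`

A: C1 carries a methyl group and a doubly bonded methylene end, and it is joined to C8. C8 bears a methyl group of its own and one hydrogen, and it is joined to the methylene carbon C9. N6 sits on C9, and it bears one hydrogen and a terminal amino nitrogen.

B: Write the step out, then.

A: As drawn, the step is `C=[C:1](C)[C@H:8](C)[CH2:9][NH:6]N>>C[CH:8]=[CH2:9].C=[C:1](C)[NH:6]N`.

B: Which bonds does that ask for?

A: N6-C1 forms, C8-C1 breaks and C9-N6 breaks. C8-C9 rises to a double bond. C1 keeps its methyl group and its methylene end, and N6 keeps its hydrogen and its terminal nitrogen. Two fragments come away: `[CH2:9]=[CH:8]C`, carrying C8 and C9, and `C=[C:1](C)[NH:6]N`, carrying C1 and N6. The reacting atoms C1, C8, C9 and N6 form a ring of four atoms at the transition state. The methylene end on C1 stands outside those four atoms.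

B: What would someone holding only these structures expect?

A: The forecaster reasoned that no six-electron route was open with the methylene end outside the cycle. It argued that the bonding changes could not spread around a cycle of that kind. It expected a barrier above that of any concerted process through a larger cycle.

B: And the timing?

A: The forecaster expected the nitrogen migration to lead. It reasoned that the lone pair of N6 would drive the motion away from C9. C8-C1 was thought to have no strong push to break until a double bond between C8 and C9 could start. That double bond should need N6 largely gone from C9. So C9-N6 should change first and the C8-C1 rupture should come next. The forecaster pictured the path as running in two stages. With making and breaking roughly balanced, the transition state should be central.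

B: Then let us walk the path. What are the ground rules for the numbers?

A: Unless something else is named, an energy here is an electronic energy at B3LYP-D3(BJ)/def2-SVP in the gas phase, and a barrier is counted from the minimum at the reactant end of the path. Bond orders are Wiberg bond orders in the IAO basis.

B: Where do we stop first?

A: Our first stop puts three bonds on view: N6-C1, C8-C1 and C9-N6. In the calculation, at 49% of the stretch of the path in which the bonds change the electronic energy at B3LYP-D3(BJ)/def2-SVP in the gas phase is 72.8 kcal/mol above the minimum at the reactant end of the path, with N6-C1 at 1.58 Å (bond order 0.78), C8-C1 at 2.00 Å (0.56), C9-N6 at 1.54 Å (0.87).

B: Where does the saddle point lie on that stretch?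

A: The transition state comes at 62% of the stretch of the path in which the bonds change. The blind forecast that the transition state would be central holds: judged by how far the bond changes have come, the transition state is central.

B: How high is that saddle point?

A: The climb comes out as a barrier of 75.6 kcal/mol in electronic energy above the minimum at the reactant end of the path at B3LYP-D3(BJ)/def2-SVP in the gas phase. Beside it stands a barrier of 79.0 kcal/mol in electronic energy above the minimum at the reactant end of the path at ωB97M-V/def2-TZVP//B3LYP-D3(BJ)/def2-SVP in the gas phase. The blind forecast of 62.0 kcal/mol for the barrier in electronic energy above the minimum at the reactant end of the path at B3LYP-D3(BJ)/def2-SVP in the gas phase came out 13.6 kcal/mol too low.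

B: Now the bonds. Do they move as one or in turn?

A: Along the path C8-C1 lags behind N6-C1, and along the path C9-N6 lags behind N6-C1. The two breaking bonds come next. The blind forecast that C9-N6 would change before C8-C1 along the path has the numbers leaning against it: they put C8-C1 ahead, though not by enough on every measure for a firm call.

B: And the overall shape of the path?

A: The forecast that the path would run in two stages does not hold: the path runs in one stage.

B: What is there to look at toward the far side of the stretch?

A: The same three bonds again, at the last stop we take. The thing to read there is what the new bond has become and what remains of the two old ones. On the calculated path, at 98% of the stretch of the path in which the bonds change the electronic energy at B3LYP-D3(BJ)/def2-SVP in the gas phase is 40.4 kcal/mol above the minimum at the reactant end of the path, with N6-C1 at 1.42 Å (bond order 1.05), C8-C1 at 2.60 Å (0.02), C9-N6 at 2.20 Å (0.08).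

B: Is that the whole path?

A: The point at 98% of that stretch is not the path's end: its energy stands 30.8 kcal/mol above the minimum at the product end of the path. The step has a reaction energy of 9.6 kcal/mol in electronic energy between the minima at the two ends of the path at B3LYP-D3(BJ)/def2-SVP in the gas phase.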